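`CC(C)[C:1]#[N+:2][O-:9].C[C:8]#[C:6]Br>>CC(C)[c:1]1[n:2][o:9][c:8](C)[c:6]1Br`

`CC(C)[C:1]#[N+:2][O-:9].C[C:8]#[C:6]CO>>CC(C)[c:1]1[n:2][o:9][c:8](C)[c:6]1CO`

One class holds both reactions shown: taken from left to right as drawn, either one is a 1,3-dipolar cycloaddition of a nitrile oxide to an alkyne.

One change between the two, and it's on C6 of the alkyne: a bromine atom in the bromo member, a hydroxymethyl group in the hydroxymethyl member. Left-hand side of each reaction: two separate molecules. One is the nitrile oxide, with an isopropyl group on C1 and the chain C1, N2, O9. The other is the alkyne, with a methyl group on C8 and the triple bond C6-C8. Right-hand side: one molecule, a five-membered ring of C1, N2, O9, C8 and C6. Two new bonds in both reactions: C1-C6 and O9-C8. Nothing is gone outright as drawn. C1-N2 and C6-C8 are triple bonds on the left-hand side and double bonds of the ring on the right-hand side, and the formal charges on N2 and O9 are absent from the right-hand side. Now the changed group: it sits on C6 on both sides, so right on an atom that carries a new bond. In the bromo member, bromine is bonded directly to C6. In the hydroxymethyl member, the methylene carbon is bonded to C6, and the oxygen is bonded to that methylene carbon.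

Lower means more negative or less positive, and a lower member is named only where the two differ by more than 1.0 kcal/mol; gas phase and electronic energy are common to the four reaction energies; a reaction energy is, for both members, the difference between the separate, relaxed molecules of the two sides, left-hand side subtracted from right-hand side; structures are not part of the comparison: reactants and products are those optimised at B3LYP-D3(BJ)/def2-SVP for both levels.

At M06-2X/def2-TZVP the bromo member shows a reaction energy of -82.9 kcal/mol, the hydroxymethyl member one of -79.1 kcal/mol, so that the bromo member lies 3.8 kcal/mol lower.

The reaction energies at ωB97M-V/def2-TZVP are -88.7 kcal/mol (the bromo member) and -84.7 kcal/mol (the hydroxymethyl member), so that the bromo member lies 4.0 kcal/mol lower.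

The hydroxymethyl member's reaction energy less the bromo member's equals the energy of an exchange on paper, in which the hydroxymethyl member's reaction runs forwards and the bromo member's backwards.

Between M06-2X/def2-TZVP and ωB97M-V/def2-TZVP the shifts in reaction energy are -5.8 kcal/mol for the bromo member, -5.6 kcal/mol for the hydroxymethyl member; the difference between the two changes by 0.2 kcal/mol, from +3.8 kcal/mol to +4.0 kcal/mol.

For 245 counted pairs from 172 reactions of the class, the median shift of a reaction energy is 4.9 kcal/mol in size, the median change of a difference 0.2 kcal/mol; eight in ten differences change by 0.6 kcal/mol or less; a lower member is named at M06-2X/def2-TZVP in 154 pairs; at ωB97M-V/def2-TZVP that member stays lower in 141, gives way in none, and the call is too close in 13; this pair was itself counted for the class.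

For a pair of the class that was not counted, take the difference at ωB97M-V/def2-TZVP to be its value at M06-2X/def2-TZVP: within 0.6 kcal/mol of that value eight times out of ten; the lower member stays the lower in 141 of 154 pairs that can be ranked; a difference changes by 0.2 kcal/mol in the median, a reaction energy on its own shifts by 4.9 kcal/mol: at least twice as much; whether either level is right in itself, these counts do not say.

For this pair the rule is off by 0.2 kcal/mol, a miss within the 0.6 kcal/mol that covers eight pairs in ten; the ranking is the same both times: the bromo member lies lower at M06-2X/def2-TZVP and at ωB97M-V/def2-TZVP.

How often such an estimate holds was counted on some computed cases of the class; for further cases it may hold less often.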